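In `C[S@:9](=[O:6])[CH2:2][CH2:7]C1CC1`, the cyclopropyl member, S9 holds a methyl group and the oxygen O6 and is bonded to the methylene carbon C2. C2 is bonded in turn to C7, and C7 bears H7 and a cyclopropyl group. In `COc1ccccc1[CH2:7][CH2:2][S@@:9](C)=[O:6]`, the 2-methoxyphenyl member, S9, C2 and C7 are connected in the same way, and C7 bears H7 and a 2-methoxyphenyl group. The two reactants differ in that one group on C7.

The step as drawn for the cyclopropyl member is `C[S@:9](=[O:6])[CH2:2][CH2:7]C1CC1>>C[S:9][OH:6].C1CC1[CH:7]=[CH2:2]`. The 2-methoxyphenyl member has the same named atoms and the same changes: H7-O6 forms, H7-C7 breaks, C2-S9 breaks, S9-O6 drops to a single bond, and C7-C2 rises to a double bond. In each member S9 leaves with O6 and H7 attached, and C7 and C2 stay with the varied group as an alkene. The varied group sits directly on a reacting atom: C7 gives up H7, and its bond to C2 is the one that gains double-bond character. C2 stands next to that atom, and S9 next to C2.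

What does exchanging one group for the other on C7 do to the barrier? Does the bond that C7 gives up respond at the transition state, and does C2-S9, one atom along? Does the charge on S9 respond?

Throughout this discussion, the level is ωB97M-V/def2-TZVP//B3LYP-D3(BJ)/def2-SVP in the gas phase and the energies are given in electronic energy, unless something else is named; a barrier is counted from the reactant at its lowest located minimum. For the pair at hand, from the 2-methoxyphenyl member to the cyclopropyl member the barrier in electronic energy above the reactant at its lowest located minimum at ωB97M-V/def2-TZVP//B3LYP-D3(BJ)/def2-SVP in the gas phase goes up by 1.3 kcal/mol, from 36.6 kcal/mol to 37.9 kcal/mol.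

The account now turns from the energy of the saddle points to their bonds. For that comparison, charges are IAO charges and bond orders are Wiberg bond orders in the IAO basis, at B3LYP-D3(BJ)/def2-SVP. The group stands on C7. The bond to ask about next is H7-C7, and then H7-O6, the bond that takes up the same hydrogen. The answer takes in C2-S9 too: H7-O6, H7-C7 and C2-S9 are about equally far along at the transition state of the cyclopropyl member. Turning to the other group on C7, H7-C7 and H7-O6 are about equally far along at the transition state of the 2-methoxyphenyl member.

Where does each saddle point lie between reactant and products? In the calculation, the transition state is central in both members. Several other measures of the two saddle points can be set side by side: the two members are about the same in the mean share of their change in bond order that the three forming and breaking bonds have made, the charge on H7, the charge on C7, the charge on C2, the charge on O6 and the synchronicity, all at the transition state.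

What charge does S9 carry, two bonds from C7? In the optimised structures, the charge on S9 at the transition state of the 2-methoxyphenyl member, 0.67 e, is more positive than that at the transition state of the cyclopropyl member, 0.64 e.

Where does the step end? Both members finish in two separate molecules, the alkene bearing the varied group and the fragment holding S9, O6 and H7. For the energy of that end point, the reaction energy in electronic energy between the separate, relaxed molecules of the two sides at ωB97M-V/def2-TZVP//B3LYP-D3(BJ)/def2-SVP in the gas phase for the cyclopropyl member, 18.1 kcal/mol, is lower than that for the 2-methoxyphenyl member, 20.0 kcal/mol.

A second reading of the same two barriers closes the comparison, and the reader may set it against the first: the barrier in electronic energy above the reactant at its lowest located minimum at B3LYP-D3(BJ)/def2-SVP in the gas phase for the 2-methoxyphenyl member, 25.2 kcal/mol, and that for the cyclopropyl member, 24.8 kcal/mol, are about the same.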